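`Cc1c(Nc2ccc(C#N)cc2Cl)ncnc1O[C@@H]1C[C@@H:4]2COC[C@H:5](C1)[N:3]2[C:7]([O:2][C:1](C)(C)C)=[O:6]`

We begin with ring systems strung in a line: a benzene ring bearing chlorine and a nitrile, a pyrimidine bearing a methyl group, and a bridged bicycle in which a piperidine and a morpholine share N3 together with the bridgehead carbons C4 and C5: `Cc1c(Nc2ccc(C#N)cc2Cl)ncnc1O[C@@H]1C[C@@H:4]2COC[C@H:5](C1)[N:3]2[C:7]([O:2][C:1](C)(C)C)=[O:6]`. An amine nitrogen links the benzene ring to the pyrimidine, and an ether oxygen links the pyrimidine to the piperidine carbon opposite N3.

OrbMol v2, a neural network potential, gave the structures and energies.

We fix our eyes on N3, the bridge atom, which carries the carbonyl carbon C7. C7 holds O6 and O2, and O2 holds the tert-butyl group through C1.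

The step is a rotation about the carbon-nitrogen bond of a carbamate.

Every bond stays in place, and start and end are drawn alike. As C7 turns, O6 travels from one bridgehead to the other. Which bridgehead faces O6 at each end? Where do C4 and C5 stand at the top? Does the C7-N3 bond stretch on the way up? Does N3 pucker there? Does the C7-O2 side feel the turn? What does the whole motion cost, and do the ends differ?

At the outset C5 stands on the side of O6, and at the finish C4 does. The torsion angle O6-C7-N3-C5 goes from about -15° at the outset to 64° at the top and to about 165° at the finish. The torsion O6-C7-N3-C4 reads -64° at the top, against about -160° at the outset and about 10° at the finish. At the top C5 and C4 straddle the carbonyl plane and lean toward O6. C7-N3 goes from 1.37 Å at the outset to 1.42 Å at the top and to 1.37 Å at the finish. The angle sum at N3 reads about 340° at the top, against 353° at the outset and 355° at the finish. C7-O2 goes from 1.34 Å at the outset to 1.33 Å at the top and to 1.35 Å at the finish. The departure from flat about C7-O2 stays at about 0° throughout.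

We turn to the energies on the board.

The zero is the first minimum, the scale gas-phase electronic energy, where nothing else is named.

The climb to the top costs a barrier of 15.4 kcal/mol in electronic energy.

Only one starting conformer was followed.

0.0 kcal/mol in electronic energy parts the two ends, which count as level. The same path carries a free energy barrier of 15.9 kcal/mol (298 K, Grimme).

A second saddle point, with the pyramid at nitrogen inverted, was not sought.

Counted in free energy, end minus start is 0.0 kcal/mol.

The potential learned from ωB97M-V/def2-TZVPD.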